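`C[C:2]1=[CH:6]CCCC1=O.FC(F)(F)[C:1](=[O:5])[O:3][OH:4]>>C[C@@:2]12C(=O)CCC[C@@H:6]1[O:4]2.FC(F)(F)[C:1]([OH:5])=[O:3]`

`C[C:2]1=[CH:6]CCCC1=O.C[C:1](=[O:5])[O:3][OH:4]>>C[C@:2]12C(=O)CCC[C@H:6]1[O:4]2.C[C:1]([OH:5])=[O:3]`

The pair shown is made of two reactions of a single class: each time, from left to right as drawn, an epoxidation of an alkene by a peracid (the Prilezhaev reaction).

The trifluoromethyl member and the methyl member have the same ring compound on the left-hand side, `C[C:2]1=[CH:6]CCCC1=O`. It is a six-membered carbocycle holding a ketone carbonyl, with a double bond between C2 and C6; C2 carries a methyl group and stands next to the carbonyl carbon, and C6 carries one hydrogen. Its partner on the left-hand side is a peracid: `FC(F)(F)[C:1](=[O:5])[O:3][OH:4]` in the trifluoromethyl member and `C[C:1](=[O:5])[O:3][OH:4]` in the methyl member. In each peracid, C1 is double-bonded to O5 and single-bonded to O3, and the chain runs on from O3 through O4 to H4. The right-hand side holds two molecules in each member. One is an epoxide, `C[C@:2]12[O:4][C@H:6]1CCCC2=O` in the trifluoromethyl member and `C[C@@:2]12[O:4][C@@H:6]1CCCC2=O` in the methyl member, whose three-membered ring consists of C2, C6 and O4. These drawings are mirror images, and the hand shown is arbitrary: each reaction gives both enantiomers of the epoxide. The other is a carboxylic acid, `FC(F)(F)[C:1]([OH:5])=[O:3]` in the trifluoromethyl member and `C[C:1]([OH:5])=[O:3]` in the methyl member. In both reactions C2-O4, C6-O4 and H4-O5 are new bonds, while O4-H4 and O4-O3 are gone. C2-C6 drops to a single bond, O3-C1 rises to a double bond, and C1-O5 drops to a single bond. The one group that is changed is the group on C1: trifluoromethyl in one member, methyl in the other. On the left-hand side it sits on C1 of the peracid, an atom whose bonds to O3 and O5 change, with O3 between C1 and O4. On the right-hand side it sits on C1 of the acid, the molecule that holds O3 and O5, and the epoxide holds neither C1 nor the group.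

Only the level changes; the reaction energies stay electronic and in the gas phase; reactants and products keep the structures optimised at B3LYP-D3(BJ)/def2-SVP, at whichever level their energy is computed; a reaction energy is, for both members, the difference between the separate, relaxed molecules of the two sides, left-hand side subtracted from right-hand side; two reaction energies within 1.0 kcal/mol of each other are too close to call; otherwise the more negative one is named as the lower. The trifluoromethyl member's reaction energy at B3LYP-D3(BJ)/def2-SVP amounts to -49.6 kcal/mol, the methyl member's to -46.0 kcal/mol; the trifluoromethyl member's reaction energy is the lower of the two, by 3.6 kcal/mol. The reaction energies at ωB97M-V/def2-TZVP are -52.0 kcal/mol (the trifluoromethyl member) and -48.6 kcal/mol (the methyl member); the difference comes to 3.4 kcal/mol, and the lower value belongs to the trifluoromethyl member. The methyl member's reaction energy less the trifluoromethyl member's equals the energy of an exchange on paper, in which the methyl member's reaction runs forwards and the trifluoromethyl member's backwards. As the level changes, the trifluoromethyl member's reaction energy shifts by -2.4 kcal/mol, the methyl member's by -2.6 kcal/mol: the difference goes from +3.6 kcal/mol to +3.4 kcal/mol, a change of 0.2 kcal/mol. For 756 counted pairs from 492 reactions of the class, the median sizes are 1.8 kcal/mol for the shift of a reaction energy and 0.2 kcal/mol for the change of a difference; in eight pairs out of ten the change stays at 0.5 kcal/mol or less; 418 pairs can be ranked at B3LYP-D3(BJ)/def2-SVP, and at ωB97M-V/def2-TZVP the ranking is unchanged in 390, reversed in none and lost, as too close, in 28; this pair is one of the pairs counted for the class. Looking ahead to the next pair of this class, take the difference as it stands at B3LYP-D3(BJ)/def2-SVP and use that value at ωB97M-V/def2-TZVP: eight pairs out of ten stay within 0.5 kcal/mol; of the 418 ranked pairs the ranking survives in 390; single reaction energies are shifted at least twice as much, 1.8 kcal/mol against 0.2 kcal/mol in the median; the 0.5 kcal/mol reflects how the differences scatter, not how accurate either level is. Held against that rule, this pair's difference changes by 0.2 kcal/mol, within the rule's 0.5 kcal/mol; at B3LYP-D3(BJ)/def2-SVP as at ωB97M-V/def2-TZVP, the lower reaction energy belongs to the trifluoromethyl member.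

How often such an estimate holds was counted on some computed cases of the class; for further cases it may hold less often.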